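`CC(=O)c1ccc([C@@H:5]2[CH:2]=[CH:1][CH2:9][N:3]=[N:4]2)cc1>>CC(=O)c1ccc(/[CH:5]=[CH:2]/[CH:1]=[CH2:9])cc1.[N:3]#[N:4]`

`C[C@H:5]1[CH:2]=[CH:1][CH2:9][N:3]=[N:4]1>>C/[CH:5]=[CH:2]/[CH:1]=[CH2:9].[N:3]#[N:4]`

The pair shown is made of two reactions of a single class: from left to right as drawn, a retro-Diels-Alder loss of dinitrogen from a 3,6-dihydropyridazine to a diene each time.

One group is changed between the two: the substituent on C5 is 4-acetylphenyl in the 4-acetylphenyl member and methyl in the methyl member. Left-hand side of each reaction: one molecule, a six-membered ring of four carbons and two nitrogens. Going round that ring, C5 is bonded to N4, N4 is double-bonded to N3, N3 is bonded to the methylene carbon C9, C9 is bonded to C1, C1 is double-bonded to C2, and C2 is bonded back to C5. Right-hand side of each reaction: two molecules, an open-chain diene running C5, C2, C1, C9 with C9 as its methylene end, and dinitrogen made of N3 and N4. The ring is gone. C5-N4 breaks and C9-N3 breaks. C5-C2 rises to a double bond, C1-C9 rises to a double bond, N3-N4 rises to a triple bond, and C2-C1 drops to a single bond. In both members the changed group sits directly on C5, an atom whose bonds change: on the left, on the ring carbon bonded to N4; on the right, on the diene's substituted end. In the 4-acetylphenyl member, the acetyl group stands on the benzene ring, para to the ring carbon joined to C5, and no atom of that ring has a bond that changes.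

A difference of 1.0 kcal/mol or less is too close to call; above that, the lower reaction energy is the more negative or less positive one; for both members the reaction energy is taken between the separate, relaxed molecules of the two sides, right-hand side less left-hand side; reactants and products keep their gas-phase structures, and the solvent model is applied to these in a single-point calculation; the four reaction energies are electronic energies, computed at B3LYP-D3(BJ)/def2-SVP.

For the reaction energy in the gas phase the calculation returns -38.2 kcal/mol for the 4-acetylphenyl member and -33.0 kcal/mol for the methyl member; the difference comes to 5.2 kcal/mol, and the lower value belongs to the 4-acetylphenyl member.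

In a conductor-like polarizable continuum model of toluene, -36.9 kcal/mol is computed as the reaction energy of the 4-acetylphenyl member, -31.3 kcal/mol as that of the methyl member; the difference comes to 5.6 kcal/mol, and the lower value belongs to the 4-acetylphenyl member.

Subtracting the 4-acetylphenyl member's reaction energy from the methyl member's gives the energy of a formal exchange: the methyl member's reaction forwards, the 4-acetylphenyl member's backwards.

Putting the conductor-like model of toluene in place of the gas phase shifts the 4-acetylphenyl member's reaction energy by +1.3 kcal/mol and the methyl member's by +1.7 kcal/mol; that takes the difference from +5.2 kcal/mol to +5.6 kcal/mol: a change of 0.4 kcal/mol.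

Within the class (315 counted pairs from 253 reactions), the median shift of a reaction energy is 1.7 kcal/mol in size, the median change of a difference 0.2 kcal/mol; eight in ten differences change by 0.4 kcal/mol or less; 240 pairs can be ranked in the gas phase, and in the conductor-like model of toluene the ranking is unchanged in 233, reversed in none and lost, as too close, in 7; this pair was itself counted.

Given a further pair from this class, take the difference in the conductor-like model of toluene to be its value in the gas phase: within 0.4 kcal/mol of that value eight times out of ten; the lower member stays the lower in 233 of 240 pairs that can be ranked; for a single reaction energy the median shift is 1.7 kcal/mol, two times the difference's 0.2 kcal/mol or more; the counts compare one setting with the other and give no verdict on the continuum model.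

In this pair the difference changes by 0.4 kcal/mol, within the rule's 0.4 kcal/mol; in the gas phase as in the conductor-like model of toluene, the lower reaction energy belongs to the 4-acetylphenyl member.

How often such an estimate holds was counted on some computed cases of the class; for further cases it may hold less often.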